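How far along its path does the saddle point of this step lie, and where does that stand among the steps of its class?

Begin with the ring of atoms in which the bonds change, and read its members off the reaction as drawn: `F[C:2](=[CH2:1])[CH:7]=[O:5].C1C[CH:4]=[CH:3]O1>>F[C:2]1=[CH:7][O:5][C@@H:4]2CCO[C@@H:3]2[CH2:1]1`. As drawn, from left to right, this step is a hetero-Diels-Alder reaction of a heterodiene with an alkene.

At the saddle point six reacting atoms make up that ring, and its shape is endo: going round, they are C1, C2, C7, O5, C4 and C3. Four of them belong to the heterodiene `C=C(F)C=O`, and two belong to the alkene `C1=COCC1`.

Take the heterodiene atom by atom. C1 is a methylene end, doubly bonded to C2. C2 carries the fluorine atom and is singly bonded to C7. C7 is an aldehyde carbon with its one hydrogen, and it is doubly bonded to O5.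

Now the alkene. It is a five-membered ring of four carbons and one oxygen, with a double bond between C3 and C4. C3 is bonded directly to the ring oxygen, and C4 is bonded to a ring methylene group. Each of the two carries one hydrogen.

Next, the changes. C1-C3 forms, a new bond from the methylene end to the alkene carbon that bears the ring oxygen. O5-C4 forms, a new bond from the aldehyde oxygen to the other alkene carbon. Two bonds form, and four others change their order. C1-C2 drops to a single bond. C2-C7 rises to a double bond. C7-O5 drops to a single bond. C3-C4 drops to a single bond.

That gives the product `F[C:2]1=[CH:7][O:5][C@@H:4]2CCO[C@@H:3]2[CH2:1]1`. Its six-membered ring holds C1, C2, C7, O5, C4 and C3, and it shares the C3-C4 bond with the five-membered ring. The fluorine atom remains on C2, which is now a carbon of the ring double bond. C3 bears the ring oxygen and C1, while C4 bears O5 and the ring methylene group, and both are drawn as stereocentres.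

How far have C1-C3 and O5-C4 come at the saddle point?

Counted from the complex of the two partners, the energies are electronic, at B3LYP-D3(BJ)/def2-SVP in the gas phase; how far a bond has come is measured by the share made of its change in Wiberg bond order from end to end of the path. 28.2 kcal/mol is the barrier, -21.2 kcal/mol the reaction energy. The saddle point in numbers: C1-C3 2.04 Å (bond order 0.46) and O5-C4 2.16 Å (bond order 0.30). On the mean the two forming bonds have come 39% of their way at the saddle point; the 165 steps of its class computed alike show a median of 35%, eight of ten between 28% and 42%: this step lies inside that span. Of these steps the half with a reaction energy of -29.0 kcal/mol or under has its saddle points at a median of 30%, the other half at 39%: in this class the bonds have come less far at the saddle points of the more downhill steps; this step is of the less downhill half. Its class beside two others computed alike, in the order of their median reaction energies; each gives that median and the median of how far the bonds have come at the saddle points: a diimide reduction of an alkyne, 67 steps: -89.5 kcal/mol, 15%; this step's class, 165 steps: -29.0 kcal/mol, 35%; a 1,5-shift of an acyl group between the two oxygens of an enol ester of a 1,3-dicarbonyl compound, 73 steps: +0.3 kcal/mol, 50%. Of every 100 steps of this step's class 63 have the bond in C1-C3's place further along at the saddle point, 0 the one in O5-C4's place, and in 37 the two are level or no call can be made; for this step no call can be made. In this step's class the bonds have come within 7 points of the class's median in eight of ten or more of the steps: so much to allow for on a next step of the class; less far the more downhill that next step is.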